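`C[C@@:2]1(CC#N)[CH2:6][O:5][C:3]1=O`

Before any number, what do the structures show? C2 is a ring carbon that carries a methyl group and a cyanomethyl group. It is bonded to the carbonyl carbon C3 and to C6. C6 is a methylene, joined to the ring oxygen O5, and O5 is joined to C3. The ring is four-membered. The reaction as drawn is `C[C@@:2]1(CC#N)[CH2:6][O:5][C:3]1=O>>C[C:2](CC#N)=[CH2:6].O=[C:3]=[O:5]`.

As drawn, from left to right, this step is a loss of carbon dioxide from a beta-lactone ([2+2] cycloreversion to an alkene).

Two bonds break, C2-C3 and C6-O5. C2-C6 rises to a double bond, and so does O5-C3.

What could be said from this alone? The forecaster reasoned that C6-O5 would stretch ahead of C2-C3. It reasoned that positive charge would gather at C6 and that negative charge would gather on the fragment from C3 and O5. The forecaster argued that nothing on the methylene would support that positive end. The forecaster thought that the cyano group would slightly disfavour it, if anything. The barrier was therefore expected to lie close to that of a simple four-membered lactone. The forecaster argued that opening the ring and forming carbon dioxide would both favour the products. It expected the step to run downhill.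

So how high is the barrier, and counted from where? The level is ωB97M-V/def2-TZVP//B3LYP-D3(BJ)/def2-SVP in the gas phase and the energies are given in electronic energy, unless something else is named; a barrier is counted from the reactant at its lowest located minimum. The calculation arrives at a 44.5 kcal/mol barrier in electronic energy above the reactant at its lowest located minimum at ωB97M-V/def2-TZVP//B3LYP-D3(BJ)/def2-SVP in the gas phase.

The blind forecast of 43.0 kcal/mol for the barrier in electronic energy above the reactant at its lowest located minimum at ωB97M-V/def2-TZVP//B3LYP-D3(BJ)/def2-SVP in the gas phase came out 1.5 kcal/mol too low, which counts as a hit.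

A sceptic asks next about the starting point. The minimum at the reactant end of the path is a zero of its own, and from there the count is a 44.5 kcal/mol barrier in electronic energy above the minimum at the reactant end of the path at ωB97M-V/def2-TZVP//B3LYP-D3(BJ)/def2-SVP in the gas phase.

What happens when the method of the energy changes? The barrier in electronic energy above the reactant at its lowest located minimum in the gas phase, always with the saddle point and the minima on both sides as optimised at B3LYP-D3(BJ)/def2-SVP, comes to 40.3 kcal/mol at B3LYP-D3(BJ)/def2-SVP, 45.4 kcal/mol at M06-2X/6-311+G(d,p), 47.6 kcal/mol at M06-2X/6-31G(d), 46.9 kcal/mol at ωB97X-D/def2-SVP and 44.5 kcal/mol at ωB97M-V/def2-TZVP. How large is each shift? Going from B3LYP-D3(BJ)/def2-SVP to M06-2X/6-311+G(d,p)//B3LYP-D3(BJ)/def2-SVP, in electronic energy in the gas phase, raises the barrier, counted from the reactant at its lowest located minimum, by 5.1 kcal/mol. Next, going from B3LYP-D3(BJ)/def2-SVP to M06-2X/6-31G(d)//B3LYP-D3(BJ)/def2-SVP, in electronic energy in the gas phase, raises the barrier, counted from the reactant at its lowest located minimum, by 7.3 kcal/mol. Finally, going from B3LYP-D3(BJ)/def2-SVP to ωB97X-D/def2-SVP//B3LYP-D3(BJ)/def2-SVP, in electronic energy in the gas phase, raises the barrier, counted from the reactant at its lowest located minimum, by 6.6 kcal/mol.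

Where does the step lead? The two minima give a reaction energy of -14.2 kcal/mol in electronic energy between the minima at the two ends of the path at ωB97M-V/def2-TZVP//B3LYP-D3(BJ)/def2-SVP in the gas phase. Beside it stands a reaction energy of -16.3 kcal/mol in electronic energy between the minima at the two ends of the path at B3LYP-D3(BJ)/def2-SVP in the gas phase. The separate molecules give a reaction energy of -11.7 kcal/mol in electronic energy between the separate, relaxed molecules of the two sides at ωB97M-V/def2-TZVP//B3LYP-D3(BJ)/def2-SVP in the gas phase.

The blind forecast of -18.0 kcal/mol for the reaction energy in electronic energy between the separate, relaxed molecules of the two sides at ωB97M-V/def2-TZVP//B3LYP-D3(BJ)/def2-SVP in the gas phase came out 6.3 kcal/mol too low.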